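How far along its path does the saddle point lie when this bicyclic lactone gives up carbon dioxide, and does this step go with its class?

Start with the drawn reaction and the groups around its reacting atoms: `COC(=O)[C:7]1=[CH:6][C@H:2]2[C@H](NC(C)=O)C[C@@H:9]1[O:1][C:8]2=O>>COC(=O)[C:7]1=[CH:9]C[C@@H](NC(C)=O)[CH:2]=[CH:6]1.O=[C:8]=[O:1]`. The carbon C2 is a bridgehead: it bears one hydrogen, and its neighbours are the lactone carbon C8, the alkene carbon C6 and a ring carbon that bears the acetamido group. The other bridgehead, C9, also bears one hydrogen; its neighbours are the ring oxygen O1, a methylene group and C7. C7 carries the methyl ester group and is doubly bonded to C6, which bears one hydrogen. C8 is the carbonyl carbon of the lactone, joined to O1 and to its own carbonyl oxygen, and it bears no hydrogen.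

As drawn, from left to right, this step is a retro-Diels-Alder loss of carbon dioxide from the bicyclic adduct of a 2-pyrone and an alkene.

Count the bridges between C2 and C9 in the reactant. There are three, each of two atoms: the alkene pair C6 and C7, the pair made of the acetamido-bearing carbon and the methylene group, and the lactone pair C8 and O1. The carbon ring, made of the first two bridges with C2 and C9, is six-membered. The lactone ring, made of C2, C8, O1, C9, C7 and C6, is six-membered too.

Now compare the two sides. Two bonds break as drawn: C2-C8 and C9-O1. These are the two links of the lactone bridge to the bridgeheads, so that bridge leaves as one molecule, carbon dioxide, with C8 at its centre and O1 as one of its oxygens. O1-C8 rises to a double bond. In the carbon ring that remains, C6-C7 drops to a single bond, C2-C6 rises to a double bond and C7-C9 rises to a double bond. The ring is then a diene, its two double bonds lying on either side of the C6-C7 single bond. C2 and C9 are the two ends of that diene, and each keeps its hydrogen. The ester group stays on C7, an inner carbon of the diene. The acetamido group stays on its saturated carbon, next to C2, and the methylene group stands between that carbon and C9. No pair of atoms that was unbonded in the reactant becomes bonded in the products.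

At B3LYP-D3(BJ)/def2-SVP in the gas phase: electronic energies, counted from the minimum at the reactant end of the path; a bond's progress is the share made of its change in Wiberg bond order between the path's two ends. The step has a barrier of 29.2 kcal/mol and a reaction energy of -9.0 kcal/mol. The saddle point has C2-C8 at 1.80 Å (bond order 0.58) and C9-O1 at 2.18 Å (bond order 0.26). The 246 steps of its class, computed alike, have a median of 54% for how far the two breaking bonds have come at the saddle point, and eight of ten lie between 53% and 55%; here it is 54% on the mean: this step lies at that median. Halved at the median of their reaction energies, -9.5 kcal/mol, these steps show a median of 54% at the saddle points of the more downhill half and of 54% in the other half: within a point of each other: in this class the two halves do not part; this step is of the less downhill half. Beside two other classes computed alike, from the most downhill on, each with its median reaction energy and the median of how far the bonds have come at its saddle points: an oxidation of a sulfide or thiophene at sulfur by a peracid, 80 steps: -41.9 kcal/mol, 26%; this step's class, 246 steps: -9.5 kcal/mol, 54%; a loss of dihydrogen from a cyclohexa-1,4-diene to an arene, 113 steps: -2.4 kcal/mol, 48%. Over the steps of this step's class the bond in C2-C8's place is the further along at the saddle point in 0 of every 100, the one in C9-O1's place in 100; in 0 the two are level or no call can be made; in this step C9-O1 is the further along. On a next step of this step's class allow for one point to either side of the class's median: eight of ten or more of its steps lie within that. At the more reliable ωB97M-V/def2-TZVP the median reaction energy for the oxidation of a sulfide or thiophene at sulfur by a peracid would be about -52 kcal/mol in place of -41.9 kcal/mol.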